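The bonds to be made and broken are read off the labelled reaction `C[C:8]1=[C:6](C)[C@H:1](Cl)[C:5]1=O>>C[C:8](/[C:6](C)=[CH:1]\Cl)=[C:5]=O`. The step drawn here, read from left to right, is an electrocyclic ring opening of a cyclobutenone to a vinylketene. The reactant, `C[C:8]1=[C:6](C)[C@H:1](Cl)[C:5]1=O`, is a four-membered carbocycle with a ketone group and a double bond in the ring. Its ring runs C8, C6, C1, C5 and back to C8: C8 and C6 share the double bond, C1 is a saturated carbon, and C5 is the carbonyl carbon, joined to C1 and to C8 by single bonds. The product, `C[C:8](=[C:5]=O)/[C:6](C)=[CH:1]\Cl`, is an open chain built on the same four carbons, in the order C1, C6, C8, C5, with the oxygen still on C5.

One bond breaks: C5-C1, the link between the carbonyl carbon and the chlorine-bearing carbon. No bond forms between atoms that were unconnected in the reactant, so the connectivity changes at that single link alone. The three remaining bonds among these carbons change in order. C5-C8 rises to a double bond, and with the oxygen on C5 it makes up the ketene unit of the product. C6-C1 rises to a double bond, the alkene of the vinyl unit. C8-C6 drops to a single bond, and it is the link between the ketene unit and the vinyl unit. The drawn carbon-carbon double bond of the reactant thus moves from C8-C6 to C6-C1.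

The reacting atoms bear the following groups. C1 carries one hydrogen and one chlorine atom and is the one stereocentre of the reactant, drawn with a defined configuration. C6 and C8 each carry a methyl group and have no hydrogen. C5 carries the carbonyl oxygen and nothing else beyond its ring bonds. The chlorine thus sits directly on a carbon of the breaking bond C5-C1, and a methyl group sits on C6, next to that carbon. The second methyl group, on C8, stands next to the carbonyl carbon C5.

In the product these groups stay on the same atoms: C1 is an alkene carbon with hydrogen and chlorine, C6 an alkene carbon with a methyl group, C8 a ketene carbon with a methyl group and the vinyl unit, and C5 the ketene carbon double-bonded to C8 and to oxygen. Reactant and product are isomers, and no hydrogen changes its place.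

Counted from the minimum at the reactant end of the path, the energies are electronic, at B3LYP-D3(BJ)/def2-SVP in the gas phase; how far a bond has come is measured by the share made of its change in Wiberg bond order from end to end of the path. The step has a barrier of 35.5 kcal/mol and a reaction energy of +4.1 kcal/mol. At the saddle point C5-C1 measures 2.17 Å (bond order 0.37). There the breaking bond has come 63% of its way; in its class, 632 steps computed alike, the median is 59% and eight of ten lie between 56% and 63%: this step lies at the upper edge of that span, within a point of its end. Halved at the median of their reaction energies, -1.5 kcal/mol, these steps show a median of 58% at the saddle points of the half with the lower reaction energies and of 60% in the other half: in this class the bonds have come less far at the saddle points of the steps with the lower reaction energies; this step is of the half with the higher reaction energies. Beside two other classes computed alike, from the most downhill on, each with its median reaction energy and the median of how far the bonds have come at its saddle points: a 1,3-dipolar cycloaddition of an azomethine imine to an alkene, 120 steps: -37.5 kcal/mol, 31%; a hetero-Diels-Alder reaction of a diene with a heterodienophile, 614 steps: -15.4 kcal/mol, 43%; this step's class, 632 steps: -1.5 kcal/mol, 59%. In this step's class the bonds have come within 4 points of the class's median in eight of ten or more of the steps: so much to allow for on a next step of the class; less far the lower that next step's reaction energy.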